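`[NH:5]=[NH+:3][NH-:9].COC(=O)[CH:2]=[CH2:4]`

Two bonds have to be made here, N5-C4 and N9-C2. What has to give way? N5-N3 drops to a single bond, and C4-C2 drops to a single bond. You start from `[NH:5]=[NH+:3][NH-:9]`, where N5 is doubly bonded to N3 and N3 carries N9, and from `COC(=O)[CH:2]=[CH2:4]`, where C2 bears the ester group and C4 is the methylene end. What do you get? N9 ends up on C2 and N5 on C4, so a five-membered ring closes through C2, N9, N3, N5 and C4, and the product is `COC(=O)[C@H:2]1[CH2:4][NH:5][NH:3][NH:9]1`, with the ester group on C2.

In the calculation, the transition state holds the reacting atoms in a ring of five atoms, and its shape is exo, with the ester carbonyl group s-cis to the reacting C4-C2 double bond. Where was that saddle point found? The saddle point and the minima on both sides were optimised at B3LYP-D3(BJ)/def2-SVP, and each other level is a single point on those geometries. What stays open, then? How high is the barrier at each level, and how far does the number differ from level to level?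

The level is B3LYP-D3(BJ)/def2-SVP in the gas phase and the energies are given in electronic energy, unless something else is named; a barrier is counted from the separated molecules. The calculation opens with a 5.4 kcal/mol barrier in electronic energy above the separated molecules at B3LYP-D3(BJ)/def2-SVP in the gas phase. Now keep the geometries and take the single points in turn. The first is an 11.2 kcal/mol barrier in electronic energy above the separated molecules at B3LYP/6-31G(d)//B3LYP-D3(BJ)/def2-SVP in the gas phase. With a different basis set, you have an 11.4 kcal/mol barrier in electronic energy above the separated molecules at B3LYP/def2-SVP//B3LYP-D3(BJ)/def2-SVP in the gas phase. Then comes a 9.9 kcal/mol barrier in electronic energy above the separated molecules at B3LYP-D3(BJ)/def2-TZVP//B3LYP-D3(BJ)/def2-SVP in the gas phase. The last single point gives a 7.8 kcal/mol barrier in electronic energy above the separated molecules at ωB97X-D/def2-SVP//B3LYP-D3(BJ)/def2-SVP in the gas phase.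

And the reaction energy? The optimisation level gives a reaction energy of -34.8 kcal/mol in electronic energy between the separate, relaxed molecules of the two sides at B3LYP-D3(BJ)/def2-SVP in the gas phase. The first two single points give a reaction energy of -29.7 kcal/mol in electronic energy between the separate, relaxed molecules of the two sides at B3LYP/6-31G(d)//B3LYP-D3(BJ)/def2-SVP in the gas phase and a reaction energy of -29.4 kcal/mol in electronic energy between the separate, relaxed molecules of the two sides at B3LYP/def2-SVP//B3LYP-D3(BJ)/def2-SVP in the gas phase. Next come a reaction energy of -28.6 kcal/mol in electronic energy between the separate, relaxed molecules of the two sides at B3LYP-D3(BJ)/def2-TZVP//B3LYP-D3(BJ)/def2-SVP in the gas phase and a reaction energy of -42.6 kcal/mol in electronic energy between the separate, relaxed molecules of the two sides at ωB97X-D/def2-SVP//B3LYP-D3(BJ)/def2-SVP in the gas phase.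

How far does each barrier stand from the one at the geometry's own level? Set against B3LYP-D3(BJ)/def2-SVP, B3LYP/6-31G(d)//B3LYP-D3(BJ)/def2-SVP raises the barrier, counted from the separated molecules, by 5.8 kcal/mol, both in electronic energy in the gas phase. What does the dispersion term do on its own? At B3LYP-D3(BJ)/def2-SVP, in electronic energy, the D3(BJ) dispersion term lowers the barrier, counted from the separated molecules, by 6.0 kcal/mol. And with the dispersion term kept and another basis set? Set against B3LYP-D3(BJ)/def2-SVP, B3LYP-D3(BJ)/def2-TZVP//B3LYP-D3(BJ)/def2-SVP raises the barrier, counted from the separated molecules, by 4.5 kcal/mol, both in electronic energy in the gas phase. Finally, what about the remaining level? Set against B3LYP-D3(BJ)/def2-SVP, ωB97X-D/def2-SVP//B3LYP-D3(BJ)/def2-SVP raises the barrier, counted from the separated molecules, by 2.4 kcal/mol, both in electronic energy in the gas phase.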